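The bonds to be made and broken are read from the labelled reaction `C=C/[CH:6]=[N+:7](/C)[O-:1].NC(=O)[CH:3]=[CH2:4]>>C=C[C@H:6]1[N:7](C)[O:1][CH2:4][C@H:3]1C(N)=O`. The step drawn here, read from left to right, is a 1,3-dipolar cycloaddition of a nitrone to an alkene. Two bonds form, C6-C3 and O1-C4, and each joins one molecule to the other. The nitrone supplies the three connected atoms C6, N7 and O1: C6 is a carbon bearing one hydrogen and a vinyl group, N7 bears a methyl group and the formal positive charge, and O1 is a terminal oxygen with the formal negative charge. As drawn, the vinyl group and the methyl group stand on opposite sides of the C6-N7 double bond. The alkene supplies C3 and C4: C3 bears one hydrogen and a primary amide group, and C4 is a methylene end. The pairing as drawn joins the amide-bearing carbon C3 to the vinyl-bearing carbon C6, and the methylene end C4 to the oxygen O1. C6-N7 drops to a single bond, and C3-C4 drops to a single bond. The vinyl double bond and the amide carbonyl stand unchanged on both sides of the equation. The product carries a new five-membered ring of one oxygen, one nitrogen and three carbons, and its structure shows neither formal charge: C6 and C3 are now drawn as stereocentres, and C4 is a ring methylene bound to oxygen. At the saddle point the reacting atoms C6, N7, O1, C4 and C3 make up a ring of five atoms, in the exo form, with the amide carbonyl s-trans to the C3-C4 double bond. Gas phase, electronic energies, barriers from the separated molecules; the geometries come from B3LYP-D3(BJ)/def2-SVP. At B3LYP/def2-SVP this step's barrier is 18.9 kcal/mol, at B3LYP-D3(BJ)/def2-SVP 9.0 kcal/mol: a move by -9.9 kcal/mol. The class's own record, 299 steps computed alike: a median move of -8.6 kcal/mol, eight of ten from -10.1 kcal/mol to -7.3 kcal/mol: this step lies inside that span. What to allow for on a next step of this class computed alike: 1.5 kcal/mol around the barrier at B3LYP/def2-SVP with the class's median added, as in eight of ten or more of these steps. For this step too the sum came within the allowance: 10.3 kcal/mol, 1.3 kcal/mol from its barrier at B3LYP-D3(BJ)/def2-SVP; without the median added the miss is 9.9 kcal/mol; this step is itself among the 299 steps counted.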